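Student: Which bonds change in this step, and what margin belongs on its barrier for a further step of its class?

Tutor: Start with the drawing, `CC(=O)[N-:2][N+:3](C)=[CH2:1].c1csc([C:6]#[CH:9])c1>>CC(=O)[N:2]1[N:3](C)[CH2:1][CH:9]=[C:6]1c1cccs1`, where an acetyl group sits on N2, which bears the formal negative charge, and a methyl group sits on N3, which bears the formal positive charge. As drawn, from left to right, this step is a 1,3-dipolar cycloaddition of an azomethine imine to an alkyne. N3 is double-bonded to C1, a methylene carbon with two hydrogens. N2 and C1 are the two atoms that take up new bonds, with N3 between them. In the alkyne, C6 carries the thiophene ring, joined through the ring carbon next to sulfur, and C9 is the terminal carbon with one hydrogen. The new bond C1-C9 forms between the methylene carbon and the terminal alkyne carbon, and the new bond N2-C6 forms between the acetylated nitrogen and the carbon bearing the thiophene ring. C1-N3 drops to a single bond. C9-C6, a triple bond in the alkyne, is a double bond in the product. Both nitrogens are formally neutral in the product. Its ring has five atoms: N2, N3, C1, C9 and C6.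

One level serves throughout, B3LYP-D3(BJ)/def2-SVP, and the energies are electronic; each barrier stands above the separated molecules; a solvent model enters by single points alone, on the geometries optimised in the gas phase. This step's barrier is 7.2 kcal/mol in a conductor-like polarizable continuum model of acetonitrile and 6.5 kcal/mol in the SMD (solvation model based on density) continuum model of acetonitrile; the shift with the change of model is -0.7 kcal/mol. With 207 steps of this class counted, eight of ten shifts lie from -1.3 kcal/mol to -0.3 kcal/mol, around a median of -0.7 kcal/mol; this step is one of the counted; it lies within that span. Turning to a further step of this class, to get the barrier in the SMD model of acetonitrile, take 0.7 kcal/mol off the one in the conductor-like model of acetonitrile, plus or minus 0.6 kcal/mol, the span's greatest distance from the median; such a margin leaves each model's own error aside; more than half of the median shift is margin here (0.6 kcal/mol of 0.7 kcal/mol): the direction carries to a further step, the size much less so. For the step at hand, 7.2 kcal/mol less 0.7 kcal/mol gives 6.5 kcal/mol, the very value computed in the SMD model of acetonitrile, to the tenth; the barrier in the conductor-like model of acetonitrile, left as it is, lies 0.7 kcal/mol from the value computed in the SMD model of acetonitrile.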